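`C=[CH:8][N+:1](=C)/C(O)=[C-:2]/C`

A vinyl group on the positively charged nitrogen N1 and a methyl group on the negatively charged carbon C2 stand at the reacting atoms in the reaction as drawn, `C=[CH:8][N+:1](=C)/C(O)=[C-:2]/C>>C=[CH:8]/[C:2](C)=C(/O)[N:1]=C`. A class here gathers steps in which the same bonds change; in this step a carbon-carbon bond forms and a carbon-nitrogen bond breaks; its fellow members are steps that start from one molecule, from a public data set, recomputed here. The class takes in which changing bonds share an atom and leaves out all else in a structure; in size the members go up to 10 non-hydrogen atoms. The reactant `C=[CH:8][N+:1](=C)/C(O)=[C-:2]/C` is one open-chain molecule with six carbon atoms, one nitrogen and one oxygen. N1 carries three groups: the vinyl group, attached through its inner carbon C8; a methylene group, attached by a double bond; and a carbon that bears a hydroxyl group. This hydroxyl-bearing carbon is doubly bonded to C2, and it is the one atom between N1 and C2. C2 carries the methyl group and the formal negative charge, and it bears no hydrogen. C8 bears one hydrogen and is doubly bonded to a terminal methylene carbon. The positive charge on N1 and the negative charge on C2 balance, and the molecule as drawn is neutral. C8 is the atom shared by the two changing bonds: C8-N1 breaks and C2-C8 forms. In the product `C=[CH:8]/[C:2](C)=C(/O)[N:1]=C`, the new C2-C8 bond attaches the vinyl group to C2, which now bears no formal charge. N1 is also uncharged and now has two bonded neighbours, the methylene carbon and the hydroxyl-bearing carbon. B3LYP-D3(BJ)/def2-SVP for energies, geometries and harmonic frequencies alike, an ideal gas at 298.15 K and 1 atm; in this class one molecule passes through the saddle point, and barriers count from the minimum at the reactant end of the path. To the electronic barrier are added the changes in zero-point energy and thermal enthalpy and the entropy term, which is minus the temperature times the change in entropy. In electronic energy the barrier is 14.8 kcal/mol, in free energy 13.9 kcal/mol: this step's correction comes to -0.9 kcal/mol. 135 steps counted for the class: a median correction of -1.6 kcal/mol, four in five between -3.1 kcal/mol and -0.2 kcal/mol; this step's correction lies inside that range. An estimate for a further step of the class: its electronic barrier with 1.6 kcal/mol taken off, give or take 1.5 kcal/mol; at least four counted steps in five bear that out. Applied here the rule yields 13.2 kcal/mol, the calculation 13.9 kcal/mol; that leaves 0.7 kcal/mol, which is inside the margin.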